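I start at the reactant end, with every bond still as drawn. The molecule is `C=C(CC(=O)O)C(O)O`, and with labels on the reacting atoms it is `C=[C:7](C[C:3](O)=[O:6])[CH:8](O)[OH:1]`. I read it atom by atom. C7 is the substituted carbon of the terminal alkene. It carries two arms. One arm is a methylene group that leads on to C3, the carbon of the carboxylic acid group, and O6 is the doubly bonded oxygen on C3. The other arm is C8, a carbon with two hydroxyl groups, and one of these is O1 with its hydrogen H1.

Now the product end. I have `[O:1]=[CH:8]O` and `C=[C:7]1C[C:3]1(O)[OH:6]`. I list what must happen. C8-C7 breaks, and C8 leaves with its two oxygens. O1-H1 breaks. O6-H1 forms, and the hydrogen ends up on the acid's oxygen. C3-C7 forms. C3 and C7 are already linked through the methylene carbon, so a ring of three carbons closes. On the way C8-O1 rises to a double bond and C3-O6 drops to a single bond.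

I trace the reacting atoms round: C7, C8, O1, H1, O6, C3, and back to C7. That is a ring of six atoms at the transition state.

My questions are these. Where on the path does the transition state lie? How high is it? Does the hydrogen's arrival on O6 go along with the cutting of the carbon-carbon bond, or apart from it?

Two conventions, said once. On the bonds, bond orders are Wiberg bond orders in the IAO basis and charges are IAO charges. On the energies, unless something else is named, an energy here is an electronic energy at B3LYP-D3(BJ)/def2-SVP in the gas phase, and a barrier is counted from the minimum at the reactant end of the path.

I walk the path. At my chosen stop on the reactant side I look at where H1 stands between its two oxygens, and at the gap between C3 and C7: 24% into the stretch of the path in which the bonds change, the electronic energy at B3LYP-D3(BJ)/def2-SVP in the gas phase stands at 11.6 kcal/mol above the minimum at the reactant end of the path; C3-C7 is 2.29 Å long (bond order 0.04), O6-H1 is 1.67 Å long (0.11), C8-C7 is 1.57 Å long (0.94), O1-H1 is 0.98 Å long (0.76).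

Next I want the top. In the calculation, the transition state lies at 74% of the stretch of the path in which the bonds change. By the same count, judged by how far the bond changes have come, the transition state is late. The height of that point comes out as a 75.4 kcal/mol barrier in electronic energy above the minimum at the reactant end of the path at B3LYP-D3(BJ)/def2-SVP in the gas phase. A second level on the same geometry returns an 82.0 kcal/mol barrier in electronic energy above the minimum at the reactant end of the path at ωB97M-V/def2-TZVP//B3LYP-D3(BJ)/def2-SVP in the gas phase.

Then the question of sequence, for the one pair that I asked about. The computed bond orders say that along the path O6-H1 and C8-C7 change together.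

I commit to that and go on to the product end. There I look at the same four contacts again, and above all at what remains between C8 and C7 and between O1 and H1: 98% into the stretch of the path in which the bonds change, the electronic energy at B3LYP-D3(BJ)/def2-SVP in the gas phase stands at 60.4 kcal/mol above the minimum at the reactant end of the path; C3-C7 is 1.53 Å long (bond order 0.90), O6-H1 is 0.98 Å long (0.74), C8-C7 is 2.52 Å long (0.05), O1-H1 is 1.61 Å long (0.12).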